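`COc1ccc([N:2]2[CH2:5][C:4](C)(C)[C:3]2=O)cc1`

Two bonds of the ring have to break, C4-C3 and C5-N2, and no bond between new partners has to be made. The reaction as drawn is `COc1ccc([N:2]2[CH2:5][C:4](C)(C)[C:3]2=O)cc1>>COc1ccc([N:2]=[C:3]=O)cc1.C[C:4](C)=[CH2:5]`. As drawn, from left to right, this step is a [2+2] cycloreversion of a beta-lactam to an alkene and an isocyanate. The reactant holds a four-membered ring. Going round that ring, N2 is joined to C3, C3 to C4, C4 to C5, and C5 back to N2. C3 carries the carbonyl oxygen, C4 carries two methyl groups, C5 is a methylene carbon, and N2 carries the aryl ring, whose methoxy group stands para to the nitrogen. Removing C4-C3 and C5-N2 divides the ring into two fragments. N2 and C3 stay joined and leave with the aryl ring and the oxygen as the isocyanate, while C4 and C5 stay joined and leave with the two methyl groups as the alkene. In the drawn products N2-C3 rises to a double bond, and C4-C5 rises to a double bond as well. The drawing leaves three things open: how high the barrier stands, where the transition state lies on the path, and how the two breaking bonds share the path between them.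

Here the level is B3LYP-D3(BJ)/def2-SVP in the gas phase, energies are told in electronic energy and a barrier is measured from the minimum at the reactant end of the path, save where something else is named. Charges are IAO charges and bond orders are Wiberg bond orders in the IAO basis. The path runs in one stage. The bonds to read along the way are C4-C3 and C5-N2. The point at 3% of the stretch of the path in which the bonds change has an electronic energy at B3LYP-D3(BJ)/def2-SVP in the gas phase of 32.6 kcal/mol above the minimum at the reactant end of the path, with 1.53 Å for C4-C3 (bond order 0.90), 1.68 Å for C5-N2 (0.86).

How high is the barrier? The climb comes out as a barrier that comes to 55.3 kcal/mol in electronic energy above the minimum at the reactant end of the path at B3LYP-D3(BJ)/def2-SVP in the gas phase, beside a barrier that comes to 59.5 kcal/mol in electronic energy above the minimum at the reactant end of the path at ωB97M-V/def2-TZVP//B3LYP-D3(BJ)/def2-SVP in the gas phase. Where on the way does the transition state lie? The transition state is reached at 59% of the stretch of the path in which the bonds change. How far have the two breaking bonds changed at that saddle point? At the transition state the two breaking bonds stand, on average, at 54% of their change in bond order; under 40% counts as early and over 60% as late, so it is central; the per cent of the stretch measures something else, the place on the way. Do C5-N2 and C4-C3 break together or one after the other? Along the path C4-C3 lags behind C5-N2. C5-N2 is half changed at 38% of the stretch of the path in which the bonds change, and C4-C3 is half changed at 68% of that stretch.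

On the far side of the saddle point, the atoms to look at are C4 and C3, then C5 and N2. The point at 76% of the stretch of the path in which the bonds change has an electronic energy at B3LYP-D3(BJ)/def2-SVP in the gas phase of 50.7 kcal/mol above the minimum at the reactant end of the path, with 1.99 Å for C4-C3 (bond order 0.29), 2.44 Å for C5-N2 (0.06). At 76% of that stretch the path is not yet at its end: the energy there lies 38.2 kcal/mol above the minimum at the product end of the path. The step as a whole carries a reaction energy that comes to 12.5 kcal/mol in electronic energy between the minima at the two ends of the path at B3LYP-D3(BJ)/def2-SVP in the gas phase.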